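The forecaster had the drawn structures, the bonds that change and what was asked, and it had no number from the calculation. The drawing is this: `O=C(N1[C@H]([C@@]([NH+:2]2CCCC2)([O-:8])OCC(F)(F)F)CC[C@@H]1c1ccccc1Cl)c1ccc(cc1)-c1c(C)noc1C.c1ccc[nH:9][c:7]1=[O:10]>>c1c(Cl)c([C@@H]2N(C(c3ccc(-c4c(noc4C)C)cc3)=O)[C@@H](CC2)[C@](OCC(F)(F)F)([OH:8])[N:2]2CCCC2)ccc1.[OH:10][c:7]1[n:9]cccc1`. In kind, the step is a proton relay through 2-pyridone that turns a zwitterionic tetrahedral adduct into the neutral one.

On the left, N2 carries H2 and a positive charge. O8 carries a negative charge and sits on the same carbon as N2 and the trifluoroethoxy group. The pyridone carries H9 on N9, and O10 is its carbonyl oxygen. On the right both charges are gone: the former H9 sits on O8, the former H2 sits on O10 and N9 carries no hydrogen. So two bonds form, O8-H9 and H2-O10, and two break, N2-H2 and N9-H9.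

The forecaster reasoned that nothing would stabilise the separated charges in the gas phase. It thought that the trifluoroethoxy group would temper the negative oxygen only mildly. O8 should remain a strong base, and the proton on N2 should be strongly acidic. Neutralising those charges should release a great deal of energy. The forecaster assumed that the reactant pair would be well organised. Little reorganisation should be needed, and the barrier should come mainly from heavy-atom motion.

For the two protons, the forecaster argued that the negative oxygen would be the stronger driving force. It reasoned that H9 should sit mostly on O8 at the saddle, in a slightly stretched oxygen-hydrogen bond. It expected H2 to stay nearer N2 than O10 there. The nitrogen-hydrogen bond should be moderately stretched.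

Now to the calculation. The source of structures and energies is the neural network potential OrbMol v2. Barriers count from the starting minimum, in gas-phase electronic energy; in that minimum the molecules form one complex.

For the whole step the calculation records a 0.4 kcal/mol reaction energy, between the minima at either end, the products lying together as one complex. At this level, and between those minima, the large release of energy that the forecaster expected does not appear. The climb comes out as a 6.4 kcal/mol barrier, and the blind forecast of 3.0 kcal/mol for the barrier lay 3.4 kcal/mol too low. A single conformer and arrangement of the partners was followed, and a lower one is not ruled out.

Next come the geometries. The reactant side has N2-H2 at 1.04 Å at the reactant end of the path and N9-H9 at 1.05 Å at the start of the path. The product side has O8-H9 at 1.00 Å at the product end of the path and H2-O10 at 1.00 Å at the path's end.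

At the saddle point, the proton H9 stands between two heavy atoms, with N9-H9 measuring 1.41 Å in the transition state. On its oxygen side the structure has an O8-H9 distance of 1.11 Å in the transition structure, and the forecast of 1.10 Å for O8-H9 proved 0.01 Å too short.

Bond orders are Wiberg's, by GFN2-xTB. Around H9, the transition state carries an O8-H9 bond order of 0.56 at the saddle and an N9-H9 bond order of 0.30. The pyridone ring contributes an O10-C7 bond order of 1.38. Around H2, the same structure carries an H2-O10 bond order of 0.24 and an N2-H2 bond order of 0.64.

Then the distances around H2. The oxygen side of this proton shows H2-O10 of length 1.42 Å in the transition structure. On the nitrogen side the computed structure shows N2-H2 of length 1.12 Å at the saddle point, and the guess of 1.20 Å for N2-H2 was 0.08 Å too long. The potential aims to copy ωB97M-V in def2-TZVPD. To agree with DFT on similar steps, the energy of the saddle point was lowered by three tenths of a kcal/mol. Zero-point energy is missing from the electronic energies, while a hydrogen moves in this step.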